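How high is the barrier when these two ketenes join into a ring, and is that one number or several?

Let us take the drawings slowly, beginning with the groups on and next to the reacting atoms. One ketene, `CC[CH:9]=[C:8]=O`, carries an ethyl group and a hydrogen on C9, and C9 is double-bonded to C8, the central ketene carbon, which also bears a doubly bonded oxygen. The other ketene, `CC(=[C:6]=[O:2])C(C)C`, has C6 as its central carbon, double-bonded to O2 on one side and to an outer carbon on the other. That outer carbon, right next to C6, carries a methyl group and an isopropyl group. C8 and C6 each have just two neighbours. The whole reaction, labels included, is `CC[CH:9]=[C:8]=O.CC(C(C)C)=[C:6]=[O:2]>>CC[C@@H:9]1[C:8](=O)[O:2]/[C:6]1=C(\C)C(C)C`.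

Now walk through it atom by atom. On the right you find a four-membered ring made of C9, C8, O2 and C6. C9-C6 is a new bond, joining the ethyl-bearing carbon of one ketene to the central carbon of the other. C8-O2 is a new bond too, and it ties O2 to the central carbon of the ethyl-bearing ketene. C9-C8 drops to a single bond. C6-O2 drops to a single bond as well. C8 keeps its own oxygen as a carbonyl group, so the ring is a lactone with O2 as its ring oxygen. C6 keeps its double bond to the outer carbon, which now stands outside the ring and still carries the methyl and isopropyl groups. C9 keeps its ethyl group and its hydrogen, and it is a stereocentre in the product as drawn. What does the climb to the saddle point of this step cost?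

No structure was relaxed in a solvent: each number there rests on single points at the gas-phase geometries and is set against the gas phase; energies are electronic, at B3LYP-D3(BJ)/def2-SVP, the barrier counted from the complex of the two partners; 0.5 kcal/mol or less counts as about the same. For the two ketenes the calculation finds a barrier of 22.3 kcal/mol in the gas phase. In the conductor-like model acetonitrile lowers the barrier by 6.4 kcal/mol and toluene lowers it by 3.3 kcal/mol. In SMD acetonitrile lowers the barrier by 6.1 kcal/mol and toluene lowers it by 2.5 kcal/mol. For toluene SMD leaves the barrier 0.8 kcal/mol above the conductor-like model's, the larger of the two gaps between the models. Charges are IAO charges. The labelled atoms are, as drawn, C9 and C8 of the ethyl-bearing ketene and C6 and O2 of the other ketene, and at them C9-C6 forms, C8-O2 forms, C9-C8 drops to a single bond and C6-O2 drops to a single bond. Signs aside, the labelled atoms bear about as much charge at the transition state as at the reactant end of the path. Take 100 steps computed alike whose labelled atoms bear about as much charge, signs aside, at the transition state: acetonitrile in the conductor-like model lowers the barrier in 51 of them, leaves it about the same in 33 and raises it in 16; this step is among the 51 with the lower barrier; in SMD acetonitrile lowers this step's barrier.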